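`CCO[C@H:2]1[O:4][O:9][O:5][C@@H:6]1C`

Bonds to break: C6-C2 and O9-O4, as drawn in `CCO[C@H:2]1[O:4][O:9][O:5][C@@H:6]1C>>C/[CH:6]=[O+:5]\[O-:9].CCO[CH:2]=[O:4]`. As drawn, from left to right, this step is a cycloreversion of a primary ozonide to a carbonyl oxide and a carbonyl compound. The reactant `CCO[C@H:2]1[O:4][O:9][O:5][C@@H:6]1C` is a five-membered ring running C2, O4, O9, O5, C6 and back to C2, three oxygens in a chain closed by two bonded carbons. C2 bears an ethoxy group and a hydrogen, C6 a methyl group and a hydrogen, and both carbons are stereocentres. No bond forms between atoms that were apart. The ring is gone, and two separate molecules stand in its place. In `CCO[CH:2]=[O:4]`, O4-C2 rises to a double bond, and O4 is now a carbonyl oxygen on C2. In `C/[CH:6]=[O+:5]\[O-:9]`, C6-O5 rises to a double bond, O5 carries a formal positive charge and O9, now terminal, a formal negative charge. On geometries from B3LYP-D3(BJ)/def2-SVP throughout: electronic energies in the gas phase, with barriers from the reactant at its lowest located minimum. From B3LYP-D3(BJ)/def2-SVP to B3LYP-D3(BJ)/def2-TZVP this step's barrier goes from 11.7 kcal/mol to 13.9 kcal/mol: by +2.2 kcal/mol. That move has a median of +0.5 kcal/mol in its class (31 steps computed alike) and runs from -0.2 kcal/mol to +1.3 kcal/mol in eight of ten: this step lies over the upper end of that span. The class's median move is small, +0.5 kcal/mol, so it is the allowance that counts; take the barrier at B3LYP-D3(BJ)/def2-SVP of a next step computed alike and add the median of its class; the barrier at B3LYP-D3(BJ)/def2-TZVP should lie within 0.8 kcal/mol of that: in the class itself that held for eight of ten or more of the steps. Taken as it is, this step's barrier at B3LYP-D3(BJ)/def2-SVP misses the one at B3LYP-D3(BJ)/def2-TZVP by 2.2 kcal/mol; the class's median added gives a sum of 12.2 kcal/mol, 1.7 kcal/mol away: outside the allowance. This step is itself among the 31 steps counted.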